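`C[C:8](C)=[N+:1](c1ccccc1F)[BH3-:3]`

The bond to be made is H3-C8 and the bond to be broken is B3-H3, in the reaction as drawn: `C[C:8](C)=[N+:1](c1ccccc1F)[BH3-:3]>>C[CH:8](C)[N:1](c1ccccc1F)[BH2:3]`. The step drawn here, read from left to right, is a hydride shift from boron to carbon in the Lewis adduct of a borane and an imine. The step starts from the Lewis adduct of the borane and the imine, and the B-N bond stays; the saddle point and the path are computed here for that adduct alone, in the gas phase. The reactant is overall neutral and carries two formal charges, the positive one on N1 and the negative one on B3. N1 has three neighbours: C8, joined to it by a double bond; B3, joined by a single bond; and a benzene ring, through a ring carbon whose neighbour in the ring bears a fluorine atom. C8 bears two methyl groups besides N1. B3 bears three hydrogens, and H3 is one of these. H3 passes from B3 to C8, and C8-N1 drops to a single bond. In the product, B3 and N1 are formally uncharged, B3 bears two hydrogens, and C8 is a saturated carbon bearing the former H3, the two methyl groups and N1. B3LYP-D3(BJ)/def2-SVP, gas phase, for energies, geometries and harmonic frequencies alike; in this class one molecule passes through the saddle point, and both barriers count from the reactant at its lowest located minimum. No vibration is ever at rest; what all of them keep at absolute zero is the zero-point energy, and its change enters the barrier. For this step the calculation gives 24.3 kcal/mol in electronic energy and 23.4 kcal/mol with zero-point energy: its correction is -0.9 kcal/mol. 108 of this class's steps give a median correction of -1.4 kcal/mol; their middle four fifths span -1.7 kcal/mol to -0.9 kcal/mol; the step told here lies at the upper end of that range. For a further step of the class: its electronic barrier less 1.4 kcal/mol, margin 0.5 kcal/mol: enough in at least four of five counted steps. The rule's answer for this step is 22.9 kcal/mol, the calculated barrier 23.4 kcal/mol; they part by 0.5 kcal/mol: inside the margin.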